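`O=[C:4]=[C:9](Cl)Cl.COC[C:3]#[C:6]C`

C9-C6 and C4-C3 are the bonds to make in `O=[C:4]=[C:9](Cl)Cl.COC[C:3]#[C:6]C>>COC[C:3]1=[C:6](C)[C:9](Cl)(Cl)[C:4]1=O`. The step drawn here, read from left to right, is a [2+2] cycloaddition of a ketene with an alkyne to a cyclobutenone. Partner A is `O=[C:4]=[C:9](Cl)Cl`, which bears C4 and C9, and partner B is `C[C:6]#[C:3]COC`, which bears C3 and C6. Each new bond joins a carbon of partner A to a carbon of partner B. C9-C4 drops to a single bond. C3-C6, triple in partner B, is double in the product. Every atom stays attached to its old neighbours, so the drawing has no bond that breaks. The product is a four-membered ring with its carbonyl group kept.

Note the substituents on the four reacting carbons. C4 carries the oxygen and C9 carries the two chlorines. C3 carries the methoxymethyl group and C6 carries the methyl group. So the two ends of each partner are different, and nothing in the drawing settles the open points. Do C9-C6 and C4-C3 form in step, or does one run ahead? Which partner gives electrons to the other? What does it cost to bend each partner into shape? How high is the climb, and where does the step end?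

Start with the geometry of the saddle point, which has lengths of 2.88 Å for C9-C6 and 1.80 Å for C4-C3 at the transition state. For scale, the finished ring has C9-C6 measuring 1.52 Å at the product end of the path and C4-C3 measuring 1.49 Å. Before comparing bonds, a note for later me: charges are IAO charges and bond orders are Wiberg bond orders in the IAO basis, at B3LYP-D3(BJ)/def2-SVP. The new bonds show C9-C6 with a bond order of 0.08 at the transition state and C4-C3 with a bond order of 0.48. The two drawn multiple bonds show C9-C4 with a bond order of 1.47 and C3-C6 with a bond order of 2.30. As a share of the whole change, C9-C6 has made 8% of its change in bond order, and C4-C3 has made 47% of its change in bond order. At the transition state, C9-C6 is less advanced than C4-C3.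

Where on the path does this structure lie? The saddle point is early, and the two forming bonds have made 27% of their change in bond order on average at the transition state.

Now the direction of electron flow. Partner B has given up 0.32 e of charge at the transition state, and partner A has taken up 0.32 e of charge at the transition state.

Energies come next, and here the level is ωB97M-V/def2-TZVP//B3LYP-D3(BJ)/def2-SVP in the gas phase, energies are told in electronic energy and a barrier is measured from the complex of the two partners, save where something else is named. For the climb, the calculation gives a barrier that comes to 16.3 kcal/mol above the complex of the two partners, in electronic energy at ωB97M-V/def2-TZVP//B3LYP-D3(BJ)/def2-SVP in the gas phase.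

What goes into that climb? The bill for shape comes to 23.7 kcal/mol of electronic energy to distort partner A into its transition-state shape at B3LYP-D3(BJ)/def2-SVP in the gas phase and 5.4 kcal/mol of electronic energy to distort partner B into its transition-state shape at B3LYP-D3(BJ)/def2-SVP in the gas phase. Against it stands an electronic interaction energy of -23.4 kcal/mol between the two distorted partners at the transition state at B3LYP-D3(BJ)/def2-SVP in the gas phase. The 23.7 kcal/mol of electronic energy to distort partner A, the 5.4 kcal/mol of electronic energy to distort partner B and the electronic interaction energy of -23.4 kcal/mol between them add up to the barrier of 5.7 kcal/mol in electronic energy above the separated molecules at B3LYP-D3(BJ)/def2-SVP in the gas phase.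

Last question: where does the step end? The path closes with a reaction energy that comes to -54.4 kcal/mol between the minima at the two ends of the path, in electronic energy at ωB97M-V/def2-TZVP//B3LYP-D3(BJ)/def2-SVP in the gas phase.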